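`COC(=O)[C:5](C)=[N+:2]=[N-:9].c1coc([C:8]#[N:6])n1`

You begin with the groups on the reacting atoms, as drawn: C5 carries a methyl group and a methyl ester group, and C8 carries an oxazole ring, joined through the ring carbon that lies between its oxygen and its nitrogen: `COC(=O)[C:5](C)=[N+:2]=[N-:9].c1coc([C:8]#[N:6])n1>>COC(=O)[C@:5]1(C)[N:2]=[N:9][N:6]=[C:8]1c1ncco1`. The step drawn here, read from left to right, is a 1,3-dipolar cycloaddition of a diazo compound to a nitrile.

What is each molecule? The one on the left is the diazo compound. C5 is doubly bonded to N2, and N2 is doubly bonded to the end nitrogen N9; N2 carries the formal positive charge and N9 the formal negative charge. C5 has no hydrogen on it. The other molecule is a nitrile on an oxazole ring: C8 stands outside that ring and is triply bonded to N6, and N6 carries nothing else.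

Which bonds change? You can read them off the labels. Two bonds form. C5-C8 is a new bond between the carbon of the diazo unit and the nitrile carbon. N9-N6 is a new bond between the two end nitrogens. C5-N2 drops to a single bond. C8-N6 is a triple bond on the left of the arrow and a double bond on the right. At the saddle point the reacting atoms C5, N2, N9, N6 and C8 form a ring of five atoms.

What is new in the product? It has a five-membered ring of two carbons and three nitrogens, and it has no formal charges. C5 now bears four single bonds, to the methyl group, the ester group, N2 and C8. C8 bears the oxazole ring and a double bond to N6, and N2 and N9 are joined by a double bond.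

Geometries from B3LYP-D3(BJ)/def2-SVP; on them electronic energies in the gas phase, barriers from the separated molecules. -8.0 kcal/mol: by so much this step's barrier moves from B3LYP/def2-SVP, 23.9 kcal/mol, to B3LYP-D3(BJ)/def2-SVP, 15.9 kcal/mol. In its class, 47 steps computed alike, the same change comes to -6.6 kcal/mol in the median and to between -8.7 kcal/mol and -5.2 kcal/mol in eight of ten: this step lies inside that span. A next step of this class computed alike: its barrier at B3LYP/def2-SVP plus the class's median, give or take 2.1 kcal/mol, is what to expect at B3LYP-D3(BJ)/def2-SVP: it held in eight of ten or more of these steps. On this step itself 23.9 kcal/mol with the median added gives 17.3 kcal/mol, 1.4 kcal/mol from the 15.9 kcal/mol at B3LYP-D3(BJ)/def2-SVP: within that allowance; with nothing added the two barriers lie 8.0 kcal/mol apart; this step is itself among the 47 steps counted.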